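Five atoms make up the ring in which the bonds change at the saddle point of `CC[N:6]=[N+:1]=[N-:8].CC/[CH:7]=[CH:3]/C>>CC[N:6]1[N:1]=[N:8][C@@H:7](CC)[C@@H:3]1C`: N6, N1 and N8 of the azide chain, and C7 and C3 of the alkene. As drawn, from left to right, this step is a 1,3-dipolar cycloaddition of an azide to an alkene. In the drawn reactants, N6 carries the ethyl group and stands at one end of the chain of three nitrogen atoms, with N8 at the other end; the carbon-carbon double bond C3-C7 has a methyl group on C3 and an ethyl group on C7. Two bonds form, N6-C3 and N8-C7, and they tie the ends of the nitrogen chain to the two alkene carbons. N6-N1 drops to a single bond, and C3-C7 drops to a single bond. The saddle point and the minima on both sides were optimised at B3LYP-D3(BJ)/def2-SVP in the gas phase; every other level here is a single point on those geometries. How high does this saddle point lie above the reactants, and how much does that height depend on the level of theory? How far down does the product lie at each level? Unless the sentence names something else, read every energy as electronic energy at B3LYP-D3(BJ)/def2-SVP in the gas phase and every barrier as measured from the separated molecules.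

Three single-point levels stand beside the level of the geometry, two of them with its basis set, and these two come first. From B3LYP-D3(BJ)/def2-SVP to B3LYP/def2-SVP//B3LYP-D3(BJ)/def2-SVP the barrier, counted from the separated molecules, rises by 7.6 kcal/mol; both barriers are in electronic energy in the gas phase. The other level with that basis set is next: from B3LYP-D3(BJ)/def2-SVP to ωB97X-D/def2-SVP//B3LYP-D3(BJ)/def2-SVP the barrier, counted from the separated molecules, rises by 4.0 kcal/mol; both barriers are in electronic energy in the gas phase. Functional and basis set both differ in the last case: from B3LYP-D3(BJ)/def2-SVP to PBE0-D3(BJ)/def2-TZVP//B3LYP-D3(BJ)/def2-SVP the barrier, counted from the separated molecules, rises by 3.6 kcal/mol; both barriers are in electronic energy in the gas phase.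

What barriers stand at these levels? The calculation opens with a barrier of 14.4 kcal/mol at B3LYP-D3(BJ)/def2-SVP in the gas phase, in electronic energy, above the separated molecules. The first single point then yields a barrier of 22.0 kcal/mol at B3LYP/def2-SVP//B3LYP-D3(BJ)/def2-SVP in the gas phase, in electronic energy, above the separated molecules. The second single point comes to a barrier of 18.4 kcal/mol at ωB97X-D/def2-SVP//B3LYP-D3(BJ)/def2-SVP in the gas phase, in electronic energy, above the separated molecules. The third stands at a barrier of 18.0 kcal/mol at PBE0-D3(BJ)/def2-TZVP//B3LYP-D3(BJ)/def2-SVP in the gas phase, in electronic energy, above the separated molecules.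

Now the other end of the path, where the reactants have become the product `CC[C@@H:7]1[N:8]=[N:1][N:6](CC)[C@H:3]1C`, with N6-C3 and N8-C7 in place. How much energy does each level place between the two sides? The level of the geometry returns a -29.8 kcal/mol reaction energy at B3LYP-D3(BJ)/def2-SVP in the gas phase, in electronic energy, between the separate, relaxed molecules of the two sides. The first single point assigns the step a -22.5 kcal/mol reaction energy at B3LYP/def2-SVP//B3LYP-D3(BJ)/def2-SVP in the gas phase, in electronic energy, between the separate, relaxed molecules of the two sides. The second yields a -37.1 kcal/mol reaction energy at ωB97X-D/def2-SVP//B3LYP-D3(BJ)/def2-SVP in the gas phase, in electronic energy, between the separate, relaxed molecules of the two sides. The third comes to a -32.1 kcal/mol reaction energy at PBE0-D3(BJ)/def2-TZVP//B3LYP-D3(BJ)/def2-SVP in the gas phase, in electronic energy, between the separate, relaxed molecules of the two sides.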